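What does trading the side chain on a terminal alkyne do to the barrier when that alkyne closes a ring with `[S-][N+]#Cc1ccccc1`?

As drawn, the acetoxymethyl member is `c1ccc([C:8]#[N+:3][S-:2])cc1.CC(=O)OCC[C:1]#[CH:5]>>CC(=O)OCC[c:1]1[s:2][n:3][c:8](-c2ccccc2)[cH:5]1` and the trifluoromethoxy member is `c1ccc([C:8]#[N+:3][S-:2])cc1.FC(F)(F)OC[C:1]#[CH:5]>>FC(F)(F)OC[c:1]1[s:2][n:3][c:8](-c2ccccc2)[cH:5]1`. Read the labels as you would read a scheme at your desk. C8, the carbon that carries the phenyl group, bonds to C5, the alkyne carbon with the hydrogen. S2 bonds to C1, the alkyne carbon with the chain. Those are the two bonds that form, C8-C5 and S2-C1. The product is a five-membered ring with sulfur and nitrogen side by side, carrying the phenyl group and the side chain on its carbons.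

Now the change. Both alkynes have a methylene carbon on C1. Beyond it, the acetoxymethyl member carries a second methylene and then the oxygen of the ester group. The trifluoromethoxy member carries the oxygen straight away, with the trifluoromethyl group on it. The edit sits on no reacting atom but on an atom next to one: the methylene carbon on C1.

Two things are open for anyone choosing between these alkynes. How high is each barrier? How far have the two new bonds come at each saddle point?

Start with the height. Unless something else is named, an energy here is an electronic energy at ωB97M-V/def2-TZVP on geometries from B3LYP-D3(BJ)/def2-SVP in the gas phase and a barrier is counted from the separated molecules. Between the two alkynes, going from the acetoxymethyl member to the trifluoromethoxy member lowers the barrier in electronic energy above the separated molecules at ωB97M-V/def2-TZVP//B3LYP-D3(BJ)/def2-SVP in the gas phase by 3.0 kcal/mol, from 11.2 kcal/mol to 8.2 kcal/mol.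

Next, the saddle points, bond by bond. By bond order is meant the Wiberg bond order in the IAO basis, at B3LYP-D3(BJ)/def2-SVP. The chain hangs on C1, and the bond forming at that carbon is S2-C1. The other one to ask about is C8-C5, at the carbon with the hydrogen. How far has each come in each member, and how evenly do the two change? The two members are about the same in the mean share of their change in bond order that the two forming bonds have made, the share of its change in bond order that C8-C5 has made, the share of its change in bond order that S2-C1 has made and the synchronicity, all at the transition state. As for where these saddle points sit on the path, the transition state is early in both members.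

Where does the step end once the ring is closed? The reaction energy in electronic energy between the separate, relaxed molecules of the two sides at ωB97M-V/def2-TZVP//B3LYP-D3(BJ)/def2-SVP in the gas phase for the acetoxymethyl member, -86.5 kcal/mol, and that for the trifluoromethoxy member, -87.2 kcal/mol, are about the same.

The pair of barriers comes back once more, from the calculation that gave the geometries: the barrier in electronic energy above the separated molecules at B3LYP-D3(BJ)/def2-SVP in the gas phase for the trifluoromethoxy member, 4.3 kcal/mol, is lower than that for the acetoxymethyl member, 5.4 kcal/mol.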